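Which bonds have to be made and broken in `C[C:5]1(C)[S:3][CH:2]=[CH:6][CH:7]=[C:1]1[N+](=O)[O-]>>C[C:5](C)=[C:1]([N+](=O)[O-])/[CH:7]=[CH:6]\[CH:2]=[S:3]`? As drawn, from left to right, this step is a six-electron ring opening of a 2H-thiopyran, in which the bond from sulfur to the saturated ring carbon breaks, to an open-chain thiocarbonyl compound with a cis middle double bond. Start with the reactant and go round its six-membered ring once: S3, C2, C6, C7, C1, C5, and back to S3. What sits at the two ends of the breaking bond? S3 is a ring sulfur with C2 as its other neighbour, and C5 is a saturated carbon bearing two methyl groups. Now look at the neighbour of C5: C1 bears the nitro group and shares a double bond with C7, while C6 and C2 share the ring's other double bond. How many new bonds between separate atoms do you have to draw? None, you will find: S3-C5 breaks, and the ring is open. What has to change along the chain that is left? You redraw its double bonds, each moved along by one place. S3-C2 rises to a double bond, which gives the thiocarbonyl group at one end of the chain. C7-C6 rises to a double bond in the middle, and C5-C1 rises to a double bond at the other end. C1-C7 drops to a single bond, and C6-C2 drops to a single bond. Geometries from B3LYP-D3(BJ)/def2-SVP; on them electronic energies in the gas phase, barriers from the reactant at its lowest located minimum. 23.5 kcal/mol at B3LYP-D3(BJ)/def2-SVP, 23.8 kcal/mol at B3LYP-D3(BJ)/def2-TZVP: this step's barrier moves by +0.3 kcal/mol between the two. The moves of 290 steps computed alike in its class have the median +0.3 kcal/mol; the middle eight tenths reach from +0.1 kcal/mol to +0.7 kcal/mol: this step lies inside that span. In the median the class hardly moves, by +0.3 kcal/mol: what matters is the allowance; the B3LYP-D3(BJ)/def2-TZVP barrier of a next step computed alike is estimated from its B3LYP-D3(BJ)/def2-SVP barrier by adding the class's median, and 0.4 kcal/mol is the allowance: it held in eight of ten or more of these steps. Left as they are, this step's two barriers are 0.3 kcal/mol apart; once the median is added the distance is 0.0 kcal/mol (the sum: 23.8 kcal/mol): within the allowance. This step is one of the 290 steps counted.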